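On seeing `CC([C@@H](N(C(=S)Nc1ccccc1)[C:5](=[O:9])[O:3][C:4](C)([CH3:7])C)c1nc2c([nH]1)cccc2)C>>c1ccc(cc1)NC(N([C:5]([OH:9])=[O:3])[C@H](C(C)C)c1[nH]c2ccccc2n1)=S.C[C:4](=[CH2:7])C`, the forecaster pictured one cyclic event in which the carbonyl oxygen O9 would reach back and take H7 from C7.

The drawing shows a loss of isobutene from a tert-butyl carbamate.

How high should the barrier be? The forecaster reasoned that cleavage of O3-C4 would run ahead of the proton transfer. That should give the transition state an ion-pair character, with a cation-like tert-butyl fragment on a carboxylate-like unit. The forecaster thought that the groups on C4 would stabilise the positive charge well. It judged that the thiocarbonyl group on the nitrogen would make the departing fragment a better leaving group and O9 slightly less basic. The net effect should be a slight lowering of the barrier against a simple tert-butyl carbamate. The forecaster reasoned that the gas phase would offer no stabilisation of the charge separation. It expected frozen rotations and the loosening of the breaking bond to cancel, so that the free energy barrier should lie close to the electronic one.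

Where should H7 sit? The forecaster reasoned that the methyl hydrogens would be very acidic and that O9 would be carboxylate-like. It expected H7 to lie roughly between C7 and O9, with the transfer unfinished. C7-H7 should be stretched, and O9-H7 should be a partly made bond.

What height does the calculation give?

Energies and geometries are those of OrbMol v2, which is a neural network potential. The potential imitates ωB97M-V with def2-TZVPD. Electronic energies were corrected by a small network trained on like steps at the potential's target DFT level.

The scale is gas-phase free energy (298 K and 1 atm, low modes treated after Grimme), from the path's first minimum.

The step comes out with an activation barrier of 32.9 kcal/mol. The blind guess of 34.0 kcal/mol for the barrier was 1.1 kcal/mol too high. A single starting conformer lies behind the barrier.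

What of the energy of the products? The step as drawn carries a 5.9 kcal/mol reaction energy from the first minimum to the last, with the products still together as one complex.

Now the bond that breaks. The reactant has O3-C4 at 1.47 Å at the reactant end of the path, and the saddle point has O3-C4 of length 2.22 Å in the transition state.

How do the bonds around it stand? Wiberg bond orders stem from GFN2-xTB. The saddle point shows a bond order of 0.19 for O3-C4. The carbonyl unit there carries a bond order of 1.41 for C5-O3 and a bond order of 1.39 for C5-O9. The bond between the two carbons of the departing fragment has a bond order of 1.35 for C4-C7.

Next, the hydrogen on its carbon. The reactant has a C7-H7 separation of 1.09 Å in the path's first minimum, and the saddle point shows C7-H7 of length 1.23 Å at the transition state. The guess of 1.27 Å for C7-H7 came out 0.04 Å too long. That same structure has a bond order of 0.57 for C7-H7.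

One bond remains, the one that forms. The saddle point shows a bond order of 0.25 for O9-H7. The product has an O9-H7 separation of 0.98 Å at the end of the path. The saddle point has O9-H7 of length 1.44 Å. The guess of 1.35 Å for O9-H7 came out 0.09 Å too short. The drawing leaves out a hydrogen bond from a hydrogen on nitrogen to O3, present at all three points. The correction enters the electronic energy only, and the thermal terms are the potential's own.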